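`C1N[C@H]1[C@@H]1[O:1][CH2:3]1`

Which groups sit on and next to the reacting atoms? C3 is a methylene carbon: it bears H3a and H3b, and it is bonded to O1 and to a methine carbon. O1 is an ether oxygen, bonded to C3 and to that same methine carbon, and it bears no hydrogen. The molecule holds two rings of three atoms each, an epoxide and an aziridine, joined by a carbon-carbon single bond. The aziridine nitrogen bears one hydrogen, and the third member of that ring is a methylene carbon. The methine carbon beside C3 carries the aziridine as its substituent.

What is the step as drawn? It is `C1N[C@H]1[C@@H]1[O:1][CH2:3]1>>C1N[C@H]1[C@@H]1[O+:1]=[C-:3]1.[H][H]`. The steps of its class are taken from two public data sets and computed anew: those in which the same pattern of bonds between the same elements forms, breaks and changes in order.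

Which bonds to hydrogen change? C3-H3a breaks and C3-H3b breaks, both at the one carbon. H3a-H3b forms, and the two hydrogens stand apart from the rest as dihydrogen, `[H][H]`.

What is new in the other product, `[C-:3]1=[O+:1][C@H]1[C@H]1CN1`? C3-O1 rises to a double bond inside the oxygen ring. C3 now bears no hydrogen and a formal negative charge, and O1 bears a formal positive charge. The methine carbon beside C3 keeps its hydrogen and its bonds to both ring atoms, and no bond of the aziridine is touched.

What shape does the saddle point have? At the saddle point C3, H3a and H3b form a ring of three atoms, and the C3-O1 bond lies outside that ring.

Electronic energies in the gas phase, barriers from the minimum at the reactant end of the path; both levels on geometries from B3LYP-D3(BJ)/def2-SVP. -0.4 kcal/mol: by so much this step's barrier moves from B3LYP/def2-SVP, 93.4 kcal/mol, to B3LYP-D3(BJ)/def2-SVP, 93.0 kcal/mol. The class's own record, 75 steps computed alike: a median move of -0.7 kcal/mol, eight of ten from -0.9 kcal/mol to -0.5 kcal/mol: this step lies over the upper end of that span. Add the class's median to a barrier at B3LYP/def2-SVP: in eight of ten or more of these steps the sum lay within 0.2 kcal/mol of the barrier at B3LYP-D3(BJ)/def2-SVP; on a next step of the class allow for as much. On this step itself 93.4 kcal/mol with the median added gives 92.7 kcal/mol, 0.3 kcal/mol from the 93.0 kcal/mol at B3LYP-D3(BJ)/def2-SVP: outside that allowance; without the median added the miss is 0.4 kcal/mol; this step is itself among the 75 steps counted.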